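`CC[c:4]1nc[cH:7][n:1][n:2]1.c1coc(C[C:8]#[CH:5])n1`

The bonds to be made are C4-C5 and C7-C8, and the bonds to be broken are C4-N2 and N1-C7, in the reaction `CC[c:4]1nc[cH:7][n:1][n:2]1.c1coc(C[C:8]#[CH:5])n1>>CC[c:4]1nc[cH:7][c:8](Cc2ncco2)[cH:5]1.[N:1]#[N:2]`. The six-membered ring of the left-hand molecule holds three nitrogen atoms, and N1 and N2 are neighbours in it. C4 carries the ethyl group and is bonded to N2; C7 carries a hydrogen and is bonded to N1. The alkyne offers two carbons: C5, its terminal carbon with a hydrogen, and C8, which bears a methylene group linked to a five-membered ring of oxygen, nitrogen and carbon. C5 becomes bonded to C4 and C8 to C7, so a new six-membered ring closes with one nitrogen atom in it, the ethyl group on C4 and the methylene link on C8. N1 and N2 leave the ring as dinitrogen. The saddle point and the minima on both sides were optimised at B3LYP-D3(BJ)/def2-SVP in the gas phase; every other level here is a single point on those geometries. As drawn, from left to right, this step is a Diels-Alder reaction of a triazine or pyridazine with an alkyne in which dinitrogen leaves in the same kinetic step. From the saddle point the path followed at this level leads down to the aromatic ring and dinitrogen; at the bicyclic adduct's geometry, far below the saddle point, it crosses a nearly flat shelf, falling only a little, without stopping at a minimum: on this path cycloaddition and loss of dinitrogen are one step. How high is the barrier of this saddle point at each level, and how far do the numbers differ from level to level? What reaction energy goes with each level?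

For the energies that come, here the level is B3LYP-D3(BJ)/def2-SVP in the gas phase, energies are told in electronic energy and a barrier is measured from the separated molecules, save where something else is named. The geometry's own level assigns the saddle point a 17.3 kcal/mol barrier above the separated molecules, in electronic energy at B3LYP-D3(BJ)/def2-SVP in the gas phase. The first of the single points assigns it a 26.7 kcal/mol barrier above the separated molecules, in electronic energy at B3LYP/6-31G(d)//B3LYP-D3(BJ)/def2-SVP in the gas phase. The second single point gives a 21.3 kcal/mol barrier above the separated molecules, in electronic energy at ωB97M-V/def2-TZVP//B3LYP-D3(BJ)/def2-SVP in the gas phase.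

Now the two ends of the reaction, the reactants on one side and the new ring with dinitrogen on the other. The geometry's own level yields a reaction energy of -99.7 kcal/mol between the separate, relaxed molecules of the two sides, in electronic energy at B3LYP-D3(BJ)/def2-SVP in the gas phase. The first single point yields a reaction energy of -96.2 kcal/mol between the separate, relaxed molecules of the two sides, in electronic energy at B3LYP/6-31G(d)//B3LYP-D3(BJ)/def2-SVP in the gas phase. The second yields a reaction energy of -101.4 kcal/mol between the separate, relaxed molecules of the two sides, in electronic energy at ωB97M-V/def2-TZVP//B3LYP-D3(BJ)/def2-SVP in the gas phase.

How far does each single-point barrier stand from the barrier at the geometry's own level? For the first of the two single points, in electronic energy in the gas phase, the change from B3LYP-D3(BJ)/def2-SVP to B3LYP/6-31G(d)//B3LYP-D3(BJ)/def2-SVP raises the barrier, counted from the separated molecules, by 9.4 kcal/mol. For the second, in electronic energy in the gas phase, the change from B3LYP-D3(BJ)/def2-SVP to ωB97M-V/def2-TZVP//B3LYP-D3(BJ)/def2-SVP raises the barrier, counted from the separated molecules, by 4.0 kcal/mol.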